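`C/[C:5](C1OCCO1)=[S+:8]\[O-:3].FC(F)[C:1]#[CH:7]`

Let us start at the board with what the drawing gives us. C5 of the sulfine carries a methyl group and a dioxolane ring, and it is double-bonded to S8, which carries O3. S8 bears the formal plus charge and O3 the formal minus. On the alkyne, C1 carries a difluoromethyl group, and C7 is the terminal carbon with its hydrogen. The whole step reads `C/[C:5](C1OCCO1)=[S+:8]\[O-:3].FC(F)[C:1]#[CH:7]>>C[C@@:5]1(C2OCCO2)[S:8][O:3][CH:7]=[C:1]1C(F)F`. In the product we see a new bond C5-C1 and a new bond O3-C7, closing a ring of five atoms. C5-S8 drops to a single bond, and C1-C7 is drawn as a double bond.

The step drawn here, read from left to right, is a 1,3-dipolar cycloaddition of a sulfine (a thiocarbonyl oxide) to an alkyne.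

The forecaster pictured both new bonds forming in one transition state with no intermediate. It reasoned that the barrier would reflect the cost of bending the alkyne and disturbing the delocalized dipole. The forecaster expected the difluoromethyl group to lower the alkyne's empty orbital and improve its overlap with the filled orbital of the sulfine. The two groups on C5 were expected to raise the barrier somewhat. The forecaster reasoned that two pi bonds and the dipole's delocalization would be traded for two sigma bonds. It expected that release of energy to be tempered by the weak sulfur-oxygen single bond and the new quaternary carbon in the ring.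

So how high is the pass? We need a convention first: energies are given in electronic energy at ωB97M-V/def2-TZVP//B3LYP-D3(BJ)/def2-SVP in the gas phase, unless something else is named, and a barrier is counted from the separated molecules. The calculation gives a barrier of 21.3 kcal/mol in electronic energy above the separated molecules at ωB97M-V/def2-TZVP//B3LYP-D3(BJ)/def2-SVP in the gas phase. On the height of this saddle point, the blind forecast of 21.0 kcal/mol for the barrier in electronic energy above the separated molecules at ωB97M-V/def2-TZVP//B3LYP-D3(BJ)/def2-SVP in the gas phase lies 0.3 kcal/mol under the calculated value and counts as a hit.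

Now we walk through the kinds of energy for this one saddle point. Our next stop is a barrier of 22.5 kcal/mol in electronic energy with zero-point energy above the separated molecules at ωB97M-V/def2-TZVP//B3LYP-D3(BJ)/def2-SVP in the gas phase. Then comes a barrier of 21.9 kcal/mol in enthalpy above the separated molecules at ωB97M-V/def2-TZVP//B3LYP-D3(BJ)/def2-SVP in the gas phase. The step to free energy brings us to a barrier of 35.9 kcal/mol in free energy (harmonic, 1 atm) above the separated molecules at ωB97M-V/def2-TZVP//B3LYP-D3(BJ)/def2-SVP in the gas phase. Another treatment of the low modes leaves us with a barrier of 36.6 kcal/mol in free energy (low modes after Grimme, 1 atm) above the separated molecules at ωB97M-V/def2-TZVP//B3LYP-D3(BJ)/def2-SVP in the gas phase.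

The standard state is the reference concentration at which every dissolved species is taken to stand when a free energy is quoted. On that reference we write down a barrier of 34.0 kcal/mol in free energy (harmonic, 1 M) above the separated molecules at ωB97M-V/def2-TZVP//B3LYP-D3(BJ)/def2-SVP in the gas phase. Its partner on the board is a barrier of 34.7 kcal/mol in free energy (low modes after Grimme, 1 M) above the separated molecules at ωB97M-V/def2-TZVP//B3LYP-D3(BJ)/def2-SVP in the gas phase.

Let us keep the structures and change the method: on the geometries optimised at B3LYP-D3(BJ)/def2-SVP, the saddle point's and those of the minima on both sides, the barrier in electronic energy above the separated molecules in the gas phase comes to 9.6 kcal/mol at B3LYP-D3(BJ)/def2-SVP, 15.9 kcal/mol at M06-2X/6-311+G(d,p), 9.5 kcal/mol at PBE0-D3(BJ)/def2-SVP, 24.7 kcal/mol at ωB97X-D/def2-TZVP and 21.3 kcal/mol at ωB97M-V/def2-TZVP. We can also set each method against the one that made the geometries. In electronic energy in the gas phase, the change from B3LYP-D3(BJ)/def2-SVP to M06-2X/6-311+G(d,p)//B3LYP-D3(BJ)/def2-SVP raises the barrier, counted from the separated molecules, by 6.4 kcal/mol. In electronic energy in the gas phase, the change from B3LYP-D3(BJ)/def2-SVP to PBE0-D3(BJ)/def2-SVP//B3LYP-D3(BJ)/def2-SVP moves the barrier, counted from the separated molecules, by 0.1 kcal/mol, which counts as about the same. In electronic energy in the gas phase, the change from B3LYP-D3(BJ)/def2-SVP to ωB97X-D/def2-TZVP//B3LYP-D3(BJ)/def2-SVP raises the barrier, counted from the separated molecules, by 15.1 kcal/mol.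

Where does the step lead? We find a reaction energy of -57.0 kcal/mol in electronic energy between the separate, relaxed molecules of the two sides at ωB97M-V/def2-TZVP//B3LYP-D3(BJ)/def2-SVP in the gas phase. The blind forecast of -40.0 kcal/mol for the reaction energy in electronic energy between the separate, relaxed molecules of the two sides at ωB97M-V/def2-TZVP//B3LYP-D3(BJ)/def2-SVP in the gas phase lies 17.0 kcal/mol over the calculated value. The path closes on a reaction energy of -50.7 kcal/mol in electronic energy between the minima at the two ends of the path at ωB97M-V/def2-TZVP//B3LYP-D3(BJ)/def2-SVP in the gas phase. We also record a reaction energy of -59.5 kcal/mol in electronic energy between the minima at the two ends of the path at B3LYP-D3(BJ)/def2-SVP in the gas phase.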